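Let us begin with what all four paths share. Each starts from the same molecule, `FC(F)(F)O[c:4]1[c:11]([O:10][CH2:3][CH:12]=[CH2:5])[cH:7][cH:1][cH:2][cH:8]1`, an aryl ether with an allyl chain on O10 and a trifluoromethoxy group on C4, the ring carbon next to C11. What has to happen to it? In every path O10-C3 breaks and C5, the terminal carbon of the allyl chain, takes a new bond to the ring. C11-O10 rises to a double bond, C3-C12 rises to a double bond, and C12-C5 drops to a single bond.

So where is the fork? C11 has two ring neighbours: C7, which carries a hydrogen, and C4, which carries the trifluoromethoxy group. On path 4, C4-C5 forms and you arrive at `[CH2:3]=[CH:12][CH2:5][C@:4]1(OC(F)(F)F)[CH:8]=[CH:2]C=C[C:11]1=[O:10]`. On path 2, C7-C5 forms and you arrive at `[CH2:3]=[CH:12][CH2:5][C@@H:7]1[CH:1]=[CH:2]C=C(OC(F)(F)F)[C:11]1=[O:10]`. Path 1 forms that C7-C5 bond as well and reaches this very product. Path 3 forms C4-C5 again and reaches `C=CC[C@@]1(OC(F)(F)F)C=CC=CC1=O`, drawn as the mirror image of the product of path 4. The hand drawn is arbitrary: the starting ether is achiral, so each path gives both enantiomers of its product. What else tells the paths apart? The shape of the transition state: a boat on paths 4 and 2, a chair on paths 1 and 3.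

Here is what stays open. What does each transition state look like? How high is each barrier? And what goes along with the barrier?

Walk through them in turn, beginning with the boat at C4. The optimised structure has C4-C5 at 2.25 Å and O10-C3 at 2.30 Å at the transition state of path 4. Now a yardstick for bond change: bond orders are Wiberg bond orders in the IAO basis, at B3LYP-D3(BJ)/def2-SVP. On that scale, C4-C5 has covered 37% of the way to its product bond order at the transition state of path 4, and O10-C3 has covered 79% of the way to its product bond order. Which of the two bonds has moved on? O10-C3 is further along than C4-C5 at the transition state of path 4.

Now the boat at C7. There you find C7-C5 at 2.27 Å and O10-C3 at 2.27 Å at the transition state of path 2. In bond order, C7-C5 has covered 36% of the way to its product bond order, and O10-C3 has covered 77% of the way to its product bond order. At the transition state of path 2, C7-C5 is less advanced than O10-C3.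

Keep C7 and exchange the boat for a chair. The calculation finds C7-C5 at 2.22 Å and O10-C3 at 2.17 Å at the transition state of path 1. Here C7-C5 has covered 39% of the way to its product bond order, and O10-C3 has covered 71% of the way to its product bond order. At the transition state of path 1, C7-C5 is less advanced than O10-C3.

Then take the chair at C4. Its structure shows C4-C5 at 2.20 Å and O10-C3 at 2.19 Å at the transition state of path 3. In bond order, C4-C5 has covered 39% of the way to its product bond order, and O10-C3 has covered 73% of the way to its product bond order. O10-C3 is further along than C4-C5 at the transition state of path 3. Where does each saddle point stand between reactant and product? The transition state is central in all four paths.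

Now for the energies. Energies are given in electronic energy at ωB97M-V/def2-TZVP//B3LYP-D3(BJ)/def2-SVP in the gas phase, unless something else is named, and a barrier is counted from the reactant at its lowest located minimum. How high are the four saddle points? In rising order of the barrier in electronic energy above the reactant at its lowest located minimum at ωB97M-V/def2-TZVP//B3LYP-D3(BJ)/def2-SVP in the gas phase: path 1, 39.8 kcal/mol, and path 3, 40.6 kcal/mol, about the same; path 4, 44.4 kcal/mol, and path 2, 45.3 kcal/mol, about the same. Look closely at the two chairs: the barrier in electronic energy above the reactant at its lowest located minimum at ωB97M-V/def2-TZVP//B3LYP-D3(BJ)/def2-SVP in the gas phase of path 1 and that of path 3 lie 0.8 kcal/mol apart, which counts as about the same. Path 1 and path 3 lie too close to name a winner. Paths 1 and 2 share the C7-C5 bond and differ in shape, and the barrier in electronic energy above the reactant at its lowest located minimum at ωB97M-V/def2-TZVP//B3LYP-D3(BJ)/def2-SVP in the gas phase of path 1 lies 5.5 kcal/mol below that of path 2. Setting path 4 beside path 1, the barrier in electronic energy above the reactant at its lowest located minimum at ωB97M-V/def2-TZVP//B3LYP-D3(BJ)/def2-SVP in the gas phase of path 4 lies 4.6 kcal/mol above that of path 1.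

What about the products? In rising order of the reaction energy in electronic energy between the separate, relaxed molecules of the two sides at ωB97M-V/def2-TZVP//B3LYP-D3(BJ)/def2-SVP in the gas phase: path 3, 10.5 kcal/mol, and path 4, 10.5 kcal/mol, and path 1, 11.4 kcal/mol, and path 2, 11.4 kcal/mol, about the same.

Now return to the saddle points and to the one bond that breaks on all four paths. How long is O10-C3 there? In rising order of the length of O10-C3 at the transition state: path 1, 2.17 Å, and path 3, 2.19 Å, about the same; path 2, 2.27 Å, and path 4, 2.30 Å, about the same. And does that distance go along with the barrier?

Among the four paths, in every pair that differs in both, the lower barrier in electronic energy above the reactant at its lowest located minimum at ωB97M-V/def2-TZVP//B3LYP-D3(BJ)/def2-SVP in the gas phase goes with the shorter O10-C3 distance at the transition state.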